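Look at what is drawn before you think about energies: `C[N-:3][N+:5]#[C:2]c1ccc([N+](=O)[O-])cc1.Br[C:6]#[CH:8]>>C[n:3]1[n:5][c:2](-c2ccc([N+](=O)[O-])cc2)[cH:8][c:6]1Br`. Which groups sit on the reacting atoms? N3 carries a methyl group and a formal negative charge. C2 carries an aryl ring with a nitro group in the para position. N5 stands between them, bears a formal positive charge and has no substituent of its own. On the other partner, C6 carries the bromine and C8 carries a hydrogen.

The step drawn here, read from left to right, is a 1,3-dipolar cycloaddition of a nitrile imine to an alkyne.

Which bonds have to form? Two of them: C2-C8 and N3-C6. The atoms N3, N5, C2, C8 and C6 end up in one ring of five atoms.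

What would you expect from these structures alone? The forecaster reasoned that the nitro group would pull electron density out of the dipole and lower its frontier orbitals, which should ease the climb. The forecaster thought that the bromine would polarize the triple bond and help as well. For the energy of the whole step, the forecaster reasoned that two pi bonds would be traded for two sigma bonds. It argued that a high-energy, charge-separated dipole would become a pyrazole ring, so the step should run very strongly downhill.

Now for the numbers. Barriers are counted from the separated molecules; unless something else is named they are given in electronic energy, in the gas phase, at ωB97M-V/def2-TZVP//B3LYP-D3(BJ)/def2-SVP.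

How high is the climb, then? The calculation gives a barrier of 6.1 kcal/mol in electronic energy above the separated molecules at ωB97M-V/def2-TZVP//B3LYP-D3(BJ)/def2-SVP in the gas phase. The blind forecast of 11.0 kcal/mol for the barrier in electronic energy above the separated molecules at ωB97M-V/def2-TZVP//B3LYP-D3(BJ)/def2-SVP in the gas phase lies 4.9 kcal/mol over the calculated value.

What does a change of method do to that figure? Keeping the structures of the saddle point and of the minima on both sides as B3LYP-D3(BJ)/def2-SVP gave them, the barrier in electronic energy above the separated molecules in the gas phase is 3.9 kcal/mol at B3LYP-D3(BJ)/def2-SVP, 9.3 kcal/mol at B3LYP/6-31G(d), 5.5 kcal/mol at PBE0-D3(BJ)/def2-TZVP, 8.2 kcal/mol at ωB97X-D/def2-TZVP and 6.1 kcal/mol at ωB97M-V/def2-TZVP. Take the first comparison: in electronic energy in the gas phase, the change from B3LYP-D3(BJ)/def2-SVP to B3LYP/6-31G(d)//B3LYP-D3(BJ)/def2-SVP raises the barrier, counted from the separated molecules, by 5.4 kcal/mol. Next, in electronic energy in the gas phase, the change from B3LYP-D3(BJ)/def2-SVP to PBE0-D3(BJ)/def2-TZVP//B3LYP-D3(BJ)/def2-SVP raises the barrier, counted from the separated molecules, by 1.6 kcal/mol. Likewise, in electronic energy in the gas phase, the change from B3LYP-D3(BJ)/def2-SVP to ωB97X-D/def2-TZVP//B3LYP-D3(BJ)/def2-SVP raises the barrier, counted from the separated molecules, by 4.3 kcal/mol.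

And where does the step lead? The calculation finds a reaction energy in electronic energy between the minima at the two ends of the path at ωB97M-V/def2-TZVP//B3LYP-D3(BJ)/def2-SVP in the gas phase that comes to -116.5 kcal/mol. You can also set beside it a reaction energy in electronic energy between the minima at the two ends of the path at B3LYP-D3(BJ)/def2-SVP in the gas phase that comes to -111.8 kcal/mol. Next comes a reaction energy in electronic energy between the separate, relaxed molecules of the two sides at ωB97M-V/def2-TZVP//B3LYP-D3(BJ)/def2-SVP in the gas phase that comes to -122.2 kcal/mol. The blind forecast of -78.0 kcal/mol for the reaction energy in electronic energy between the separate, relaxed molecules of the two sides at ωB97M-V/def2-TZVP//B3LYP-D3(BJ)/def2-SVP in the gas phase lies 44.2 kcal/mol over the calculated value.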